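Question: in `C/[CH:6]=[CH:2]\[C@H:4](C)[CH:1]=O>>C[C@H:6]([CH:1]=O)/[CH:2]=[CH:4]/C`, of the bond that joins the formyl carbon to the methyl-bearing carbon next to it and the bond that joins the formyl carbon to the distant carbon of the alkene, which has come furthest at the transition state?

Answer: The reactant `C/[CH:6]=[CH:2]\[C@H:4](C)[CH:1]=O` is an aldehyde whose formyl group sits on a stereocentre bearing a methyl group and a propenyl group; the product `C[C@H:6]([CH:1]=O)/[CH:2]=[CH:4]/C` holds the formyl group at the other end of the three-carbon allyl unit. C4-C1 breaks and C1-C6 forms.

In the order reactant end of the path, transition state, product end, the bonds that change have these Wiberg orders (IAO basis, at B3LYP-D3(BJ)/def2-SVP): C1-C6 0.02, 0.41, 0.97; C4-C1 0.96, 0.41, 0.01; C4-C2 0.99, 1.30, 1.92; C2-C6 1.91, 1.26, 1.00.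

C4 is the stereocentre that bears the formyl group in the reactant, C6 is the alkene carbon with the terminal methyl group, and among the bonds that form or break the one furthest along at the transition state is C4-C1, which breaks, at 59% of its change in bond order; the one least far along is C1-C6, which forms, at 41%.

A synchronicity of 1 would mean that the bonds that form or break (C1-C6 and C4-C1) have all gone through the same share of their change in bond order at the transition state; it is 0.82, and the bonds that only change their order are not counted in it.

In e, and once more in the order reactant end of the path, transition state, product end, the labelled atoms bear these IAO charges, at B3LYP-D3(BJ)/def2-SVP: C1 0.27, 0.24, 0.27; C4 -0.15, -0.19, -0.12; C2 -0.16, -0.06, -0.15; C6 -0.11, -0.19, -0.15.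

C2 is the middle carbon of the allyl unit, bonded to C4 on one side and to C6 on the other, with the formyl carbon C1 opposite it in the ring of four reacting atoms; among the labelled atoms C2 has become more positive by 0.10 e on the way to the transition state, more than any other.

Added up over the changing bonds that end at one atom, the Wiberg orders at the reactant end of the path, at the transition state and at the product end come to: C2 (C4-C2 and C2-C6): 2.90, 2.56, 2.92, lowest at the transition state.

For the passage of the formyl group from C4 to C6 the calculation gives a barrier of 62.8 kcal/mol in electronic energy above the minimum at the reactant end of the path at ωB97M-V/def2-TZVP//B3LYP-D3(BJ)/def2-SVP in the gas phase.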